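Which bonds have to be made here, and does any have to break? Take the step as drawn: `[N-:6]=[N+:9]=[O:3].c1cncc([C:7]#[CH:5])c1>>c1cncc(-[c:7]2[o:3][n:9][n:6][cH:5]2)c1`. As drawn, from left to right, this step is a 1,3-dipolar cycloaddition of nitrous oxide to an alkyne. Two new bonds are needed, O3-C7 and N6-C5, and the drawing has none marked as breaking.

What do you have on the left? The first molecule is nitrous oxide, a chain of three atoms. N9 stands in the middle with a formal positive charge, N6 is one end with a formal negative charge, and O3 is the other end. The second molecule is a pyridine ring carrying an alkyne. C7 is the alkyne carbon bonded to the pyridine ring, and C5 is the terminal alkyne carbon, bearing one hydrogen.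

And on the right? You have one molecule, in which a pyridine ring is bonded to an oxadiazole, a five-membered ring of one oxygen, two nitrogens and two carbons. Read round the new ring and you meet C7, O3, N9, N6 and C5. O3-N9, double on the left, drops to a single bond. C7-C5, triple in the alkyne, is drawn double in the ring. The formal charges of N6 and N9 are gone.

Electronic energies in the gas phase are used throughout; both levels are run on one set of geometries, from B3LYP-D3(BJ)/def2-SVP; each reaction energy is taken between the separate, relaxed molecules of the two sides. This step's reaction energy is -42.7 kcal/mol at M06-2X/def2-TZVP and -45.8 kcal/mol at ωB97M-V/def2-TZVP: a shift of -3.1 kcal/mol. Among the 119 steps counted for this class, the median shift is -3.3 kcal/mol and eight of ten fall between -3.9 kcal/mol and -3.0 kcal/mol; among those counted, this step lies inside that span. Given a further step of the class, the estimate of the reaction energy at ωB97M-V/def2-TZVP is the value at M06-2X/def2-TZVP less 3.3 kcal/mol, with a margin of 0.6 kcal/mol, as far as that span reaches from the median; the margin tells how well the one level can stand in for the other in this class, not how accurate either is. Applied to this step, the rule turns -42.7 kcal/mol into -46.0 kcal/mol (less 3.3 kcal/mol); the calculation at ωB97M-V/def2-TZVP has -45.8 kcal/mol; the difference, 0.2 kcal/mol, is inside the margin; without the median shift the two values lie 3.1 kcal/mol apart.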